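The bonds to be made and broken can be read from `C[C@@:5]1(c2ccccn2)[CH:7]=[CH:8][CH2:1][S:6]1(=O)=O>>C/[C:5](c1ccccn1)=[CH:7]\[CH:8]=[CH2:1].O=[S:6]=O`: C5-S6 and C1-S6 break, and no atom gains a new partner. The step drawn here, read from left to right, is a cheletropic loss of sulfur dioxide from a 3-sulfolene to a diene.

What is the starting molecule? The reactant `C[C@@:5]1(c2ccccn2)[CH:7]=[CH:8][CH2:1][S:6]1(=O)=O` is a five-membered ring of S6, C5, C7, C8 and C1, with a double bond between C7 and C8. S6 carries two oxygen atoms, each doubly bonded.

What sits at the two carbons bonded to S6? C5 carries a methyl group and a pyridine ring, joined through the ring carbon next to nitrogen, and C5 is a stereocentre. C1 is a methylene carbon with two hydrogens.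

What comes out? S6 leaves with both its oxygen atoms as `O=S=O`. The four carbons C5, C7, C8 and C1 form the open chain of the diene `[CH2:1]=[CH:8]/[CH:7]=[C:5](\C)c1ccccn1`. C5-C7 rises to a double bond, C8-C1 rises to a double bond, and C7-C8 drops to a single bond. C5 is no longer a stereocentre, and the C5-C7 double bond is drawn with the methyl group cis to C8.

The geometries are those optimised in the gas phase, and a solvent model enters by single-point energies on them; all barriers rest on electronic energies from B3LYP-D3(BJ)/def2-SVP; a barrier is counted from the reactant at its lowest located minimum. For this step a barrier of 17.8 kcal/mol in the gas phase stands beside one of 18.6 kcal/mol in a conductor-like polarizable continuum model of toluene, and the shift is +0.8 kcal/mol. Across the 494 steps counted in this class, the same change of medium shifts the barrier by +0.7 kcal/mol in the median, and by +0.1 kcal/mol to +1.2 kcal/mol in eight of ten; this step, itself counted, lies within that span. With a further step of the class in view, add 0.7 kcal/mol to its barrier in the gas phase to estimate the one in the conductor-like model of toluene, the margin being 0.6 kcal/mol, the farthest that the span runs from its median; what the margin covers is the shift's spread among the counted steps, not a model's error; at 0.6 kcal/mol the margin is over half of the median's 0.7 kcal/mol: the rule says which way the barrier shifts rather than how far. On the present step 17.8 kcal/mol plus 0.7 kcal/mol comes out at 18.5 kcal/mol; the barrier computed in the conductor-like model of toluene is 18.6 kcal/mol, and that leaves 0.1 kcal/mol, inside the margin; with nothing added the gap would be 0.8 kcal/mol. On the same geometries the more reliable ωB97M-V/def2-TZVP gives this step a gas-phase barrier of 32.3 kcal/mol.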